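The bonds to be made and broken stand in the labelled reaction `CC(C)(C)OC(=O)[C:9]#[C:5][CH2:4][O:6][CH:3]=[CH2:7]>>CC(C)(C)OC(=O)[C:9]([CH2:7][CH:3]=[O:6])=[C:5]=[CH2:4]`: C7-C9 forms and O6-C4 breaks. As drawn, from left to right, this step is a propargyl Claisen-type [3,3]-sigmatropic rearrangement to an allene. The reactant `[CH2:7]=[CH:3][O:6][CH2:4][C:5]#[C:9]C(=O)OC(C)(C)C` is one molecule: a tert-butyl ester whose alkyne carbon C9 bears the ester group, and whose other alkyne carbon, C5, leads to the methylene carbon C4, the site of a vinyl ether oxygen, O6. The product `[CH2:4]=[C:5]=[C:9]([CH2:7][CH:3]=[O:6])C(=O)OC(C)(C)C` is also one molecule and an isomer of the reactant: an allene through C9, C5 and C4, with an aldehyde carbon at C3. On the product side C7-C9 is the new bond, and it joins the methylene end of the vinyl group to the ester-bearing carbon. O6-C4 is lost, which parts the ether oxygen from the methylene carbon next to the alkyne. C3-O6 rises to a double bond, the carbonyl of the aldehyde, while C7-C3 drops to a single bond. C4-C5 rises to a double bond, and C5-C9 drops from a triple to a double bond. The reacting atoms C9, C5, C4, O6, C3 and C7 form a ring of six atoms at the transition state. C4 is the terminal methylene carbon of the allene in the product, and C7 is a methylene carbon linking C9 to the aldehyde carbon.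
The level is B3LYP-D3(BJ)/def2-SVP in the gas phase, for geometries and harmonic frequencies too; the two reaction energies told here are taken between the reactant and the product, each at its lowest located minimum, as the product side's energy less the reactant side's; in this class one molecule becomes another. For this step the calculation gives a reaction energy of -27.7 kcal/mol in electronic energy and of -28.7 kcal/mol with zero-point energy: its correction is -1.0 kcal/mol. The correction is a change in zero-point energy, the energy that every vibration keeps even at absolute zero: as many molecules leave as entered, and what changes is how stiff the vibrations are. Across all classes, over 14,077 computed steps in which one molecule becomes another (none larger than 26 non-hydrogen atoms), the middle one of the corrections is 0.0 kcal/mol; four in five stay between -0.9 kcal/mol and +1.8 kcal/mol; so a step of no known class is estimated by its electronic reaction energy unchanged, with 1.8 kcal/mol as the margin. In this one class 197 steps are counted: median correction -0.9 kcal/mol, four fifths of them between -1.2 kcal/mol and -0.3 kcal/mol; this step lies inside that range. Knowing the class sharpens the estimate: take 0.9 kcal/mol off the electronic reaction energy of a further step to reach the one with zero-point energy, margin 0.6 kcal/mol, that range's farthest reach from its median; what the margin covers is the correction's spread, not the error of a reaction energy. On this step the coarser rule adds nothing: -27.7 kcal/mol against -28.7 kcal/mol computed, 1.0 kcal/mol apart, inside the coarser rule's margin of 1.8 kcal/mol. With the class's median instead, -27.7 kcal/mol less 0.9 kcal/mol makes -28.6 kcal/mol, 0.1 kcal/mol away from the computed -28.7 kcal/mol, inside the class's margin of 0.6 kcal/mol; of the two the class's rule lands nearer.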